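What does the drawing of `Cl[C:4](=[CH2:11])/[CH:8]=[CH:3]\[CH:6]=[CH:5]/[CH3:9]` actually show? A chlorine sits on C4, right next to the methylene end C11. At the far end of the chain, C9 is a methyl group on C5. Between them run the double bonds C3-C8 and C5-C6. What must happen is plain from the atoms: the H9-C9 bond breaks and the H9-C11 bond forms. The C9-C5, C6-C3 and C8-C4 bonds each rise to a double bond, and the C5-C6, C3-C8 and C4-C11 bonds each drop to a single bond. In `Cl/[C:4]([CH3:11])=[CH:8]/[CH:3]=[CH:6]\[CH:5]=[CH2:9]`, C11 is the methyl group on the chlorine-bearing carbon and C9 is a methylene end.

How hard should that be? The forecaster reasoned that one hydrogen would shift in a single concerted act. It expected the chain to coil until H9 could bridge C9 and C11. It reasoned that this coiling and the breaking of the H9-C9 bond would set the cost. It expected a shift across three double bonds to be easier than one across two, because a longer chain should be more flexible. The forecaster assumed that the chlorine would be a spectator. It reasoned that moving the methyl group onto the chlorinated carbon would be offset by creating a monosubstituted terminal alkene. The step should therefore be close to thermoneutral and slightly downhill.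

Before any number means anything, one must know what it counts. Unless something else is named, an energy here is an electronic energy at ωB97M-V/def2-TZVP on geometries from B3LYP-D3(BJ)/def2-SVP in the gas phase, and a barrier is counted from the reactant at its lowest located minimum. On that footing, the saddle point stands at a barrier in electronic energy above the reactant at its lowest located minimum at ωB97M-V/def2-TZVP//B3LYP-D3(BJ)/def2-SVP in the gas phase that comes to 24.2 kcal/mol. The blind forecast of 26.0 kcal/mol for the barrier in electronic energy above the reactant at its lowest located minimum at ωB97M-V/def2-TZVP//B3LYP-D3(BJ)/def2-SVP in the gas phase came out 1.8 kcal/mol too high, which counts as a hit. The calculation assigns the step a -5.1 kcal/mol reaction energy in electronic energy between the separate, relaxed molecules of the two sides at ωB97M-V/def2-TZVP//B3LYP-D3(BJ)/def2-SVP in the gas phase. As for the balance of the two sides, the blind forecast of -1.0 kcal/mol for the reaction energy in electronic energy between the separate, relaxed molecules of the two sides at ωB97M-V/def2-TZVP//B3LYP-D3(BJ)/def2-SVP in the gas phase came out 4.1 kcal/mol too high.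

Is that bare electronic figure the only honest one? With vibrations counted at their zero point, the climb is a barrier in electronic energy with zero-point energy above the reactant at its lowest located minimum at ωB97M-V/def2-TZVP//B3LYP-D3(BJ)/def2-SVP in the gas phase that comes to 21.9 kcal/mol. Going from electronic energy to electronic energy with zero-point energy at B3LYP-D3(BJ)/def2-SVP in the gas phase lowers the barrier, counted from the reactant at its lowest located minimum, by 2.3 kcal/mol.

The enthalpy of activation is the enthalpy of the saddle point minus that of the reactant, so it adds zero-point and thermal energy to the electronic energy. Its value here is a barrier in enthalpy above the reactant at its lowest located minimum at ωB97M-V/def2-TZVP//B3LYP-D3(BJ)/def2-SVP in the gas phase that comes to 20.9 kcal/mol. Going from electronic energy to enthalpy at B3LYP-D3(BJ)/def2-SVP in the gas phase lowers the barrier, counted from the reactant at its lowest located minimum, by 3.4 kcal/mol.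

And free energy? The harmonic treatment yields a barrier in free energy (harmonic, 1 atm) above the reactant at its lowest located minimum at ωB97M-V/def2-TZVP//B3LYP-D3(BJ)/def2-SVP in the gas phase that comes to 24.0 kcal/mol. Going from electronic energy to free energy (harmonic, 1 atm) at B3LYP-D3(BJ)/def2-SVP in the gas phase moves the barrier, counted from the reactant at its lowest located minimum, by 0.3 kcal/mol, which counts as about the same. Does the handling of the low modes matter? Handled after Grimme, they lead to a barrier in free energy (low modes after Grimme, 1 atm) above the reactant at its lowest located minimum at ωB97M-V/def2-TZVP//B3LYP-D3(BJ)/def2-SVP in the gas phase that comes to 23.2 kcal/mol. What of the standard state? The harmonic route then ends at a barrier in free energy (harmonic, 1 M) above the reactant at its lowest located minimum at ωB97M-V/def2-TZVP//B3LYP-D3(BJ)/def2-SVP in the gas phase that comes to 24.0 kcal/mol. The Grimme route ends at a barrier in free energy (low modes after Grimme, 1 M) above the reactant at its lowest located minimum at ωB97M-V/def2-TZVP//B3LYP-D3(BJ)/def2-SVP in the gas phase that comes to 23.2 kcal/mol.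

One question remains: what does the method alone do to the number? Keeping the structures of the saddle point and of the minima on both sides as B3LYP-D3(BJ)/def2-SVP gave them, the barrier in electronic energy above the reactant at its lowest located minimum in the gas phase is 19.3 kcal/mol at B3LYP-D3(BJ)/def2-SVP, 21.7 kcal/mol at B3LYP/6-31G(d), 17.5 kcal/mol at PBE0-D3(BJ)/def2-SVP and 24.2 kcal/mol at ωB97M-V/def2-TZVP. How far does each of the other two sit from the value on which the geometries rest? Going from B3LYP-D3(BJ)/def2-SVP to B3LYP/6-31G(d)//B3LYP-D3(BJ)/def2-SVP, in electronic energy in the gas phase, raises the barrier, counted from the reactant at its lowest located minimum, by 2.5 kcal/mol. Going from B3LYP-D3(BJ)/def2-SVP to PBE0-D3(BJ)/def2-SVP//B3LYP-D3(BJ)/def2-SVP, in electronic energy in the gas phase, lowers the barrier, counted from the reactant at its lowest located minimum, by 1.8 kcal/mol.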